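The bonds at stake are read off `CC(C)(C)O/[C:9](=[CH:2]/[C:8](C)=[O:3])[CH3:5]>>CC(C)(C)O[C:9](/[CH:2]=[C:8](/C)[OH:3])=[CH2:5]`. H5-O3 forms. H5-C5 breaks. Read the structures first. C5 is the methyl carbon on C9, C9 also carries the tert-butoxy oxygen, and O3 is the carbonyl oxygen on C8. H5 has to leave C5 and reach O3. Along the chain between them, C5-C9 rises to a double bond, C9-C2 drops to a single bond, C2-C8 rises to a double bond and C8-O3 drops to a single bond. As drawn, from left to right, this step is a [1,5] sigmatropic shift of hydrogen from a methyl group, cis to the carbonyl group, to the oxygen of an enone or enal, giving a dienol.

A barrier needs a saddle point, and a saddle point has to be found at some level. Here it and the minima on both sides were optimised at B3LYP-D3(BJ)/def2-SVP in gas phase. Every other level named below is a single point on those geometries. Two things have to be known, then. How high is the barrier at the level of the optimisation? And how far does that number differ from level to level?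

First, what is being counted: unless something else is named, an energy here is an electronic energy at B3LYP-D3(BJ)/def2-SVP in the gas phase and a barrier is counted from the reactant at its lowest located minimum. On that footing the step costs a 26.5 kcal/mol barrier in electronic energy above the reactant at its lowest located minimum at B3LYP-D3(BJ)/def2-SVP in the gas phase. What separates its two ends? The calculation finds a reaction energy of 8.2 kcal/mol in electronic energy between the reactant and the product, each at its lowest located minimum at B3LYP-D3(BJ)/def2-SVP in the gas phase.

Now keep the functional and change the basis set: what does B3LYP-D3(BJ)/def2-TZVP say of this saddle point? On those same geometries the calculation brings a 27.5 kcal/mol barrier in electronic energy above the reactant at its lowest located minimum at B3LYP-D3(BJ)/def2-TZVP//B3LYP-D3(BJ)/def2-SVP in the gas phase. For the two ends it brings a reaction energy of 9.1 kcal/mol in electronic energy between the reactant and the product, each at its lowest located minimum at B3LYP-D3(BJ)/def2-TZVP//B3LYP-D3(BJ)/def2-SVP in the gas phase. How large is the shift? In electronic energy in the gas phase, the change from B3LYP-D3(BJ)/def2-SVP to B3LYP-D3(BJ)/def2-TZVP//B3LYP-D3(BJ)/def2-SVP moves the barrier, counted from the reactant at its lowest located minimum, by 1.0 kcal/mol: the two values count as about the same.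

And a third basis set, in B3LYP-D3(BJ)/6-31G(d)? Here the saddle point stands at a 29.9 kcal/mol barrier in electronic energy above the reactant at its lowest located minimum at B3LYP-D3(BJ)/6-31G(d)//B3LYP-D3(BJ)/def2-SVP in the gas phase. Between the ends lies a reaction energy of 12.3 kcal/mol in electronic energy between the reactant and the product, each at its lowest located minimum at B3LYP-D3(BJ)/6-31G(d)//B3LYP-D3(BJ)/def2-SVP in the gas phase. The shift needs its own check: in electronic energy in the gas phase, the change from B3LYP-D3(BJ)/def2-SVP to B3LYP-D3(BJ)/6-31G(d)//B3LYP-D3(BJ)/def2-SVP raises the barrier, counted from the reactant at its lowest located minimum, by 3.4 kcal/mol.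

One question remains: what happens when that basis set stays and the functional is exchanged, in M06-2X/6-31G(d)? The saddle point now stands at a 31.5 kcal/mol barrier in electronic energy above the reactant at its lowest located minimum at M06-2X/6-31G(d)//B3LYP-D3(BJ)/def2-SVP in the gas phase. The two ends are separated by a reaction energy of 10.5 kcal/mol in electronic energy between the reactant and the product, each at its lowest located minimum at M06-2X/6-31G(d)//B3LYP-D3(BJ)/def2-SVP in the gas phase. Against the level of the optimisation, the account closes like this: in electronic energy in the gas phase, the change from B3LYP-D3(BJ)/def2-SVP to M06-2X/6-31G(d)//B3LYP-D3(BJ)/def2-SVP raises the barrier, counted from the reactant at its lowest located minimum, by 5.0 kcal/mol.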